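Start at the reactant end, where every bond still stands as drawn on the left of the scheme: `Clc1ccccc1[C:9]#[N+:6][S-:4].CS[CH:1]=[CH2:5]>>CS[C@@H:1]1[S:4][N:6]=[C:9](c2ccccc2Cl)[CH2:5]1`. The step drawn here, read from left to right, is a 1,3-dipolar cycloaddition of a nitrile sulfide to an alkene.

Reading the left side atom by atom, one partner is a short chain of S4, N6 and C9. S4 carries the formal negative charge and N6 the formal positive charge, and C9-N6 is drawn as a triple bond. C9 also carries the aryl ring, a benzene ring with a chlorine on the carbon next to the point of attachment. The other partner is a plain alkene with C1 and C5 as its two carbons. C1 carries a side sulfur with a methyl group on it, and C5 is a methylene end. C5 has two hydrogens on both sides of the scheme, and C1 has one.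

On the right the two partners have become one molecule with a ring of five atoms. Following the labels, the ring runs C1, S4, N6, C9, C5 and back to C1. Two bonds form: C9-C5 and S4-C1. C5-C1 drops to a single bond, and C9-N6 is drawn as a double bond on this side. C9 has two heavy neighbours on the left, N6 and a ring carbon, and three on the right, with C5 added. The chlorine and the methyl group stay on the same atoms on both sides.

A note on the numbers: what follows is electronic energy at B3LYP-D3(BJ)/def2-SVP in the gas phase wherever nothing else is named, with each barrier counted from the complex of the two partners. Also, the bond orders are of Wiberg's kind, in the IAO basis.

On the climb, look at the two pairs of atoms that must end up bonded, C9 with C5 and S4 with C1. 25% into the stretch of the path in which the bonds change, the electronic energy at B3LYP-D3(BJ)/def2-SVP in the gas phase stands at 12.8 kcal/mol above the complex of the two partners; C9-C5 is 2.26 Å long (bond order 0.25), S4-C1 is 2.97 Å long (0.16).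

Where does the transition state lie? The transition state comes at 30% of the stretch of the path in which the bonds change. Judged by how far the bond changes have come, the transition state is early.

How high is that point? The top comes out as a barrier of 13.0 kcal/mol in electronic energy above the complex of the two partners at B3LYP-D3(BJ)/def2-SVP in the gas phase. Next to that number stands a barrier of 16.5 kcal/mol in electronic energy above the complex of the two partners at ωB97M-V/def2-TZVP//B3LYP-D3(BJ)/def2-SVP in the gas phase. The path has a single stage.

On the far side of the top, the pairs to watch are again C9 with C5 and S4 with C1. 74% into the stretch of the path in which the bonds change, the electronic energy at B3LYP-D3(BJ)/def2-SVP in the gas phase stands at 9.1 kcal/mol below the complex of the two partners; C9-C5 is 1.58 Å long (bond order 0.92), S4-C1 is 2.45 Å long (0.65). The point at 74% of that stretch is not the path's end: its energy stands 20.9 kcal/mol above the minimum at the product end of the path. The calculation gives the step as a whole a reaction energy of -30.0 kcal/mol in electronic energy between the minima at the two ends of the path at B3LYP-D3(BJ)/def2-SVP in the gas phase. B3LYP-D3(BJ)/def2-SVP puts this step's reaction energy too high: on the same geometries ωB97M-V/def2-TZVP gives -40.5 kcal/mol.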